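What can be read off the drawings before any energy is asked for? In `[CH:1]#[N+:9][O-:7]` the carbon C1 carries one hydrogen and is triply bonded to N9, which bears the positive formal charge; O7, on the other side of N9, bears the negative one. In `CN(C)/[CH:5]=[CH:8]/C=O` the double bond C8-C5 has a dimethylamino group on C5 and an aldehyde group on C8. The product `CN(C)[C@@H]1ON=C[C@H]1C=O` is a five-membered ring as drawn.

Which bonds must change to get there? C1-C8 forms and O7-C5 forms, so the oxygen ends up on the carbon that holds the dimethylamino group. C1-N9 drops to a double bond, and C8-C5 drops to a single bond. At the saddle point the reacting atoms form a ring of five atoms, and the aldehyde's carbonyl group is s-trans to the reacting double bond.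

Where do the geometries come from? The saddle point and the minima on both sides were optimised at B3LYP-D3(BJ)/def2-SVP in the gas phase; each further level is a single point on those structures.

A barrier means nothing until its convention is fixed. Here, barriers are counted from the separated molecules; unless something else is named they are given in electronic energy, in the gas phase, at B3LYP-D3(BJ)/def2-SVP.

How high is the step, then, at the geometry's own level and at the other two? The answer is that on the geometries optimised at B3LYP-D3(BJ)/def2-SVP, the saddle point's and those of the minima on both sides, the barrier in electronic energy above the separated molecules in the gas phase comes to 7.7 kcal/mol at B3LYP-D3(BJ)/def2-SVP, 11.4 kcal/mol at B3LYP/6-31G(d) and 10.5 kcal/mol at ωB97X-D/6-311+G(d,p).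

What does the product side look like? At the geometry's own level the calculation finds a reaction energy in electronic energy between the separate, relaxed molecules of the two sides at B3LYP-D3(BJ)/def2-SVP in the gas phase that comes to -29.9 kcal/mol. The second level returns a reaction energy in electronic energy between the separate, relaxed molecules of the two sides at B3LYP/6-31G(d)//B3LYP-D3(BJ)/def2-SVP in the gas phase that comes to -29.6 kcal/mol. With the third comes a reaction energy in electronic energy between the separate, relaxed molecules of the two sides at ωB97X-D/6-311+G(d,p)//B3LYP-D3(BJ)/def2-SVP in the gas phase that comes to -35.6 kcal/mol.

How far does each single point stand from the geometry's own level in the barrier? Taking the levels in the same order, in electronic energy in the gas phase, the change from B3LYP-D3(BJ)/def2-SVP to B3LYP/6-31G(d)//B3LYP-D3(BJ)/def2-SVP raises the barrier, counted from the separated molecules, by 3.7 kcal/mol. For the remaining level, in electronic energy in the gas phase, the change from B3LYP-D3(BJ)/def2-SVP to ωB97X-D/6-311+G(d,p)//B3LYP-D3(BJ)/def2-SVP raises the barrier, counted from the separated molecules, by 2.8 kcal/mol.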